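In `C[C:8](=[O:7])[C:2](c1cccnc1)=[C:10]=[O:6]`, the ketene carbon C10 is bonded to C2, which also carries a pyridyl ring and the acetyl carbon C8 with its oxygen O7. In `FC(F)(F)[CH:3]=[O:4]`, the aldehyde carbon C3 bears a trifluoromethyl group and is doubly bonded to O4. The two molecules combine as follows: `C[C:8](=[O:7])[C:2](c1cccnc1)=[C:10]=[O:6].FC(F)(F)[CH:3]=[O:4]>>C[C:8]1=[C:2](c2cccnc2)[C:10](=[O:6])[O:4][C@@H:3](C(F)(F)F)[O:7]1`. As drawn, from left to right, this step is a [4+2] cycloaddition of an alpha-oxoketene with a carbonyl compound to a 1,3-dioxin-4-one. The new bonds are O7-C3 and C10-O4. C8-C2 rises to a double bond, while O7-C8, C2-C10 and C3-O4 each drop to a single bond. The product holds a six-membered ring.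

From the structures one would expect the ketene carbon C10 to be strongly electrophilic. The forecaster reasoned that the trifluoromethyl group would make C3 an unusually good electrophile. It thought that the closure would require little distortion of either partner, and it concluded that the barrier would be low. For the energy of the whole step, the forecaster argued that the fluorinated aldehyde would gain a great deal as its carbonyl carbon became tetrahedral. It expected the loss of the ketene cumulene to pay as well, and it concluded that the step would run strongly downhill.

Energies are given in electronic energy at ωB97M-V/def2-TZVP//B3LYP-D3(BJ)/def2-SVP in the gas phase, unless something else is named, and a barrier is counted from the separated molecules. The calculation places the saddle point at a barrier of 4.1 kcal/mol in electronic energy above the separated molecules at ωB97M-V/def2-TZVP//B3LYP-D3(BJ)/def2-SVP in the gas phase. As for the height of this saddle point, the blind forecast of 10.0 kcal/mol for the barrier in electronic energy above the separated molecules at ωB97M-V/def2-TZVP//B3LYP-D3(BJ)/def2-SVP in the gas phase was 5.9 kcal/mol too high.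

The next kind of energy brings a barrier of 5.6 kcal/mol in electronic energy with zero-point energy above the separated molecules at ωB97M-V/def2-TZVP//B3LYP-D3(BJ)/def2-SVP in the gas phase. Then comes a barrier of 5.0 kcal/mol in enthalpy above the separated molecules at ωB97M-V/def2-TZVP//B3LYP-D3(BJ)/def2-SVP in the gas phase. The passage to free energy yields a barrier of 18.4 kcal/mol in free energy (harmonic, 1 atm) above the separated molecules at ωB97M-V/def2-TZVP//B3LYP-D3(BJ)/def2-SVP in the gas phase. The treatment of low modes after Grimme gives each vibration an entropy between that of a harmonic oscillator and that of a free rotor, the softer the vibration the closer to the rotor, while zero-point energy and enthalpy stay harmonic. This treatment yields a barrier of 19.6 kcal/mol in free energy (low modes after Grimme, 1 atm) above the separated molecules at ωB97M-V/def2-TZVP//B3LYP-D3(BJ)/def2-SVP in the gas phase. A change of standard state brings a barrier of 16.5 kcal/mol in free energy (harmonic, 1 M) above the separated molecules at ωB97M-V/def2-TZVP//B3LYP-D3(BJ)/def2-SVP in the gas phase. The same change, applied to the Grimme treatment, brings a barrier of 17.7 kcal/mol in free energy (low modes after Grimme, 1 M) above the separated molecules at ωB97M-V/def2-TZVP//B3LYP-D3(BJ)/def2-SVP in the gas phase.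

The same saddle point also stands at a barrier of 10.5 kcal/mol in electronic energy above the complex of the two partners at ωB97M-V/def2-TZVP//B3LYP-D3(BJ)/def2-SVP in the gas phase. The free-energy counterpart is a barrier of 13.1 kcal/mol in free energy (harmonic, 1 atm) above the complex of the two partners at ωB97M-V/def2-TZVP//B3LYP-D3(BJ)/def2-SVP in the gas phase. The Grimme treatment on this zero gives a barrier of 12.5 kcal/mol in free energy (low modes after Grimme, 1 M) above the complex of the two partners at ωB97M-V/def2-TZVP//B3LYP-D3(BJ)/def2-SVP in the gas phase.

The step ends in a -28.9 kcal/mol reaction energy in electronic energy between the minima at the two ends of the path at ωB97M-V/def2-TZVP//B3LYP-D3(BJ)/def2-SVP in the gas phase. The calculation also records a -27.6 kcal/mol reaction energy in electronic energy between the minima at the two ends of the path at B3LYP-D3(BJ)/def2-SVP in the gas phase. It further yields a -35.3 kcal/mol reaction energy in electronic energy between the separate, relaxed molecules of the two sides at ωB97M-V/def2-TZVP//B3LYP-D3(BJ)/def2-SVP in the gas phase. The blind forecast of -30.0 kcal/mol for the reaction energy in electronic energy between the separate, relaxed molecules of the two sides at ωB97M-V/def2-TZVP//B3LYP-D3(BJ)/def2-SVP in the gas phase was 5.3 kcal/mol too high.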